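`CO[C:8]1=[C:4](Br)[C@@H:9]2CC[C@H:5]1[C:6]2=[O:2]`

What can be trusted before any number appears? Only what the drawing shows. A methoxy group stands on C8 and a bromine on C4, and these two carbons share the double bond of the ring. C5 is the neighbour of C8, and C9 is the neighbour of C4. Each of C5 and C9 carries one hydrogen and is bonded to one methylene group, and the two methylene groups are bonded to each other. The ring that holds the double bond is six-membered. The carbonyl carbon C6 is bonded to both C5 and C9, so it spans that ring as a bridge of one atom. The carbonyl oxygen is O2. The reaction as drawn is `CO[C:8]1=[C:4](Br)[C@@H:9]2CC[C@H:5]1[C:6]2=[O:2]>>CO[C:8]1=[CH:5]CC[CH:9]=[C:4]1Br.[C-:6]#[O+:2]`. The step drawn here, read from left to right, is a cheletropic loss of carbon monoxide from a cyclic ketone to a diene.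

Which bonds have to change? C9-C6 and C5-C6 break, and C6 leaves with O2 as carbon monoxide. C9-C4 rises to a double bond, C8-C5 rises to a double bond, C6-O2 rises to a triple bond, and C4-C8 drops to a single bond. The methoxy group and the bromine then sit on the two central carbons of the diene.

What would one have said from these structures alone? The forecaster reasoned that the conjugation of the new diene would appear as soon as the bridge bonds began to stretch, and it concluded that the transition state should come early. The forecaster thought that the two breaking bonds would differ. It reasoned that the methoxy group on C8 should stabilize developing radical or cationic character at C5, and it expected weaker help from the bromine on C4 for C9, but this premise is probably mistaken: each group would sit on the middle carbon of the allyl unit concerned, where it can give little help by resonance. The forecaster concluded that C5-C6 would change before C9-C6. The forecaster pictured a single stage with no intermediate, and it reasoned that the partly detached bridge would have no resting point. The forecaster judged that the barrier would be low, given the loosening of the bond that it expected from the methoxy group.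

Each of these claims now has to be tested, and the terms of the test must be fixed beforehand. The level is B3LYP-D3(BJ)/def2-SVP in the gas phase and the energies are given in electronic energy, unless something else is named; a barrier is counted from the minimum at the reactant end of the path. Bond orders are Wiberg bond orders in the IAO basis.

What has to be known about the path as a whole? Its shape comes next. The blind forecast that the path would run in one stage holds: the path has a single stage.

Where on this path does the saddle point lie? The transition state comes at 48% of the stretch of the path in which the bonds change. The blind forecast that the transition state would be early does not hold: judged by how far the bond changes have come, the transition state is central.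

What do the two bonds to C6 look like in this region of the path? At 49% of the stretch of the path in which the bonds change the electronic energy at B3LYP-D3(BJ)/def2-SVP in the gas phase is 33.6 kcal/mol above the minimum at the reactant end of the path, with C9-C6 at 2.04 Å (bond order 0.42), C5-C6 at 2.16 Å (0.36).

How high is the climb from the reactant end? The calculation gives a barrier of 33.6 kcal/mol in electronic energy above the minimum at the reactant end of the path at B3LYP-D3(BJ)/def2-SVP in the gas phase. Beside it stands a barrier of 36.9 kcal/mol in electronic energy above the minimum at the reactant end of the path at ωB97M-V/def2-TZVP//B3LYP-D3(BJ)/def2-SVP in the gas phase. The blind forecast of 17.0 kcal/mol for the barrier in electronic energy above the minimum at the reactant end of the path at B3LYP-D3(BJ)/def2-SVP in the gas phase was 16.6 kcal/mol too low.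

Do C5-C6 and C9-C6 part in sequence? What has to be known is where along the stretch each bond is half changed. C5-C6 is half changed at 41% of the stretch of the path in which the bonds change, and C9-C6 is half changed at 47% of that stretch. For the sequence, the blind forecast that C5-C6 would change before C9-C6 along the path has the numbers leaning in its favor: they put C5-C6 ahead, though not by enough on every measure for a firm call.

One point remains to be inspected, close to the end of the stretch in which the bonds change. How much is left of the two bonds to C6 there? At 98% of the stretch of the path in which the bonds change the electronic energy at B3LYP-D3(BJ)/def2-SVP in the gas phase is 16.6 kcal/mol above the minimum at the reactant end of the path, with C9-C6 at 2.61 Å (bond order 0.05), C5-C6 at 2.67 Å (0.05). The point at 98% of that stretch is not the path's end: its energy stands 11.6 kcal/mol above the minimum at the product end of the path. The step has a 5.0 kcal/mol reaction energy in electronic energy between the minima at the two ends of the path at B3LYP-D3(BJ)/def2-SVP in the gas phase.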